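On seeing `C1NC(NC1)=C(C(OCC)=O)c1c(Cl)c(Cl)c([c:1]([Cl:8])c1C#N)C#N.[n-:5]1cccc1>>c1(c(c(C(C(OCC)=O)=C2NCCN2)c(C#N)[c:1](c1C#N)-[n:5]1cccc1)Cl)Cl.[Cl-:8]`, the forecaster's first thought was that C1 should be strongly activated toward attack by N5 of the pyrrolide. What happens here is an attack of an anionic nucleophile at an aromatic carbon that carries a halogen. The forecaster reasoned that the cyano group on each side of C1 would give that activation. It expected a transition state that would look like the addition adduct. The forecaster argued that both cyano groups should stabilise such a structure, and that the new C1-N5 bond should therefore be well formed there. It judged chloride to be a good leaving group, and it expected C1-Cl8 to be clearly stretched. For the barrier, the forecaster assumed that the two reactants would be well bound to each other. The anion would have to give up that binding to reach a carbon between two cyano groups. Even so, the forecaster concluded that the activation and the loss of chloride should hold the barrier down.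

That is the reasoning from the drawings. What has to be known now is what the calculation gives on each point. Every energy needs its terms fixed. Barriers count from the two partners' complex, in gas-phase electronic energy, except where stated. The structures and energies rest on the neural network potential OrbMol v2.

How high is the barrier, then? The calculation shows a 2.4 kcal/mol barrier. The blind guess of 11.0 kcal/mol for the barrier turned out 8.6 kcal/mol too high. And the balance of the whole step? It comes with a -52.8 kcal/mol reaction energy between the two end minima, the products lying together as one complex. The barrier comes from one initial conformer.

Next, what do the changing bonds look like at the saddle point? Distances and bond orders both speak to that. Bond orders (Wiberg) and charges were computed with GFN2-xTB. Has charge moved between the two reactants? The pyrrolide has given up charge at the saddle point, and the substrate has taken up charge at the saddle point.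

Now the new bond, C1-N5. How long is it there? The saddle point has C1-N5 of length 2.22 Å in the transition state. The guess of 1.90 Å for C1-N5 came out 0.32 Å too short. What bond order goes with that distance? The same structure carries a C1-N5 bond order of 0.29. For comparison, the computation finds C1-N5 at 1.41 Å at the path's end.

What of the bond that breaks, C1-Cl8? The saddle point has a C1-Cl8 bond order of 0.99 at the saddle point. How far has that distance moved? The optimised structures give C1-Cl8 of length 1.71 Å at the reactant end of the path against a C1-Cl8 distance of 1.73 Å at the saddle point. The guess of 1.95 Å for C1-Cl8 was 0.22 Å too long. The potential mimics ωB97M-V/def2-TZVPD. The energy of the saddle point was lowered by three tenths of a kcal/mol, to agree with DFT on steps of this kind.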